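`CC[C:6]1=[CH:7][CH2:5][S:1](=O)(=O)[C@H:4]1c1ccccc1`

Two bonds have to break, C5-S1 and C4-S1, and three others change order, C5-C7, C6-C4 and C7-C6, in this reaction: `CC[C:6]1=[CH:7][CH2:5][S:1](=O)(=O)[C@H:4]1c1ccccc1>>CC/[C:6]([CH:7]=[CH2:5])=[CH:4]\c1ccccc1.O=[S:1]=O`. The starting material `CC[C:6]1=[CH:7][CH2:5][S:1](=O)(=O)[C@H:4]1c1ccccc1` is a five-membered ring of S1, C4, C6, C7 and C5. Sulfur S1 carries two oxygens, each doubly bonded, and is bonded to C4 and C5. C4 bears the phenyl group and one hydrogen, and it is drawn as a stereocentre. C5 is a methylene carbon. C6 bears the ethyl group and shares the ring's one double bond with C7.

Now go round the ring with a pencil. Take the sulfur out, and the four carbons C5, C7, C6 and C4 remain as an open chain, with the ethyl and phenyl groups still on the carbons that held them. No bond between two carbons has to be cut, and no new link between two carbons is needed. Each end of the chain has lost its bond to sulfur and needs a new bonding partner, and the neighbouring carbon supplies it. C5-C7 rises to a double bond. C6-C4 rises to a double bond. The old ring double bond pays for this: C7-C6 drops to a single bond.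

A quick check of the books. No hydrogen moves: C5 keeps two, C7 keeps one and C4 keeps one. The phenyl ring takes no part in the bond changes as drawn. S1 starts with bonds to two carbons and two oxygens and ends with the two oxygens alone, leaving as sulfur dioxide, `O=S=O`. The carbons come away as the diene `[CH2:5]=[CH:7]/[C:6](=[CH:4]/c1ccccc1)CC`, in which C4 is a stereocentre no longer. Nothing is added, and one molecule simply falls into two.

How high is the barrier for this step?

Each number in a solvent rests on single points at the gas-phase geometries, in electronic energy at B3LYP-D3(BJ)/def2-SVP, and is set against the gas phase; the barrier is counted from the minimum at the reactant end of the path; up to 0.5 kcal/mol counts as about the same.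

In the calculation the step has a barrier of 17.3 kcal/mol in the gas phase.

In the conductor-like model acetonitrile raises the barrier by 1.2 kcal/mol and toluene raises it by 0.7 kcal/mol.

In SMD acetonitrile raises the barrier by 1.1 kcal/mol and toluene raises it by 0.5 kcal/mol: the second counts as about the same as in the gas phase.

Which of the two continuum models is used, the conductor-like one or SMD, moves the barrier by no more than 0.5 kcal/mol for either solvent.

By charge is meant the IAO charge.

As drawn, the labelled atoms are S1 and the ring carbons C4, C5, C6 and C7; C5-S1 and C4-S1 break, C5-C7 and C6-C4 each rise to a double bond, and C7-C6 drops to a single bond.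

At the transition state the labelled atoms bear 0.60 e less charge, signs aside, than at the reactant end of the path.

Of every 100 steps computed alike whose labelled atoms bear over 0.10 e less charge, signs aside, at the transition state, acetonitrile in the conductor-like model lowers the barrier in 31, leaves it about the same in 35 and raises it in 34: this step is one of the 34 with the higher barrier; in SMD acetonitrile raises this step's barrier. B3LYP-D3(BJ)/def2-SVP puts this step's gas-phase barrier too low: on the same geometries ωB97M-V/def2-TZVP gives 30.6 kcal/mol.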